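Let us look at what is drawn. On one side we have `CC(C)[O-:6]`: an oxygen with a formal negative charge, O6, on a carbon that carries two methyl groups. On the other side we have `N#Cc1ccc([CH2:5][Br:8])cc1`: C5 is a methylene carbon, joined to Br8 and to a benzene ring, and across that ring from it sits a cyano group. In one step O6-C5 forms and C5-Br8 breaks, which leaves `CC(C)OCc1ccc(C#N)cc1` and `[Br-]`.

What would one say from the structures alone? The forecaster reasoned that the ring next to the reacting carbon should spread out the charge that builds there at the saddle point. It thought the cyano group would help that along. The forecaster judged the leaving group to be good and its bond to carbon to be weak. It reasoned that the alkoxide would be a potent nucleophile in this medium, while the two methyl groups were expected to get somewhat in the way of its approach. It also reasoned that counting from the free reactants would leave the encounter complex out. For the reaction energy the forecaster argued that a strong bond to oxygen would replace a weak one to bromine, and that the charge should be more at ease on the large bromide.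

Now we need an energy, and a convention for it: energies are given in electronic energy at ωB97M-V/def2-TZVP//B3LYP-D3(BJ)/ma-def2-SVP (with p functions on hydrogen) in a conductor-like polarizable continuum model of acetonitrile, unless something else is named, and a barrier is counted from the separated molecules; the geometries were optimised in that medium too. With that fixed, we write on the board a barrier in electronic energy above the separated molecules at ωB97M-V/def2-TZVP//B3LYP-D3(BJ)/ma-def2-SVP (with p functions on hydrogen) in a conductor-like polarizable continuum model of acetonitrile that comes to -0.6 kcal/mol. On this number, the blind forecast of 11.0 kcal/mol for the barrier in electronic energy above the separated molecules at ωB97M-V/def2-TZVP//B3LYP-D3(BJ)/ma-def2-SVP (with p functions on hydrogen) in a conductor-like polarizable continuum model of acetonitrile was 11.6 kcal/mol too high. The blind forecast of -30.0 kcal/mol for the reaction energy in electronic energy between the separate, relaxed molecules of the two sides at ωB97M-V/def2-TZVP//B3LYP-D3(BJ)/ma-def2-SVP (with p functions on hydrogen) in a conductor-like polarizable continuum model of acetonitrile was 25.6 kcal/mol too high.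

The same saddle point carries other numbers, and we walk through the kinds of energy in turn. With the zero-point term, going from electronic energy to electronic energy with zero-point energy at B3LYP-D3(BJ)/ma-def2-SVP (with p functions on hydrogen) in a conductor-like polarizable continuum model of acetonitrile moves the barrier, counted from the separated molecules, by 0.2 kcal/mol, which counts as about the same. The enthalpy of activation is the difference in enthalpy between the saddle point and the reactants, meaning the electronic energy with zero-point and thermal terms on top. For that kind, going from electronic energy to enthalpy at B3LYP-D3(BJ)/ma-def2-SVP (with p functions on hydrogen) in a conductor-like polarizable continuum model of acetonitrile moves the barrier, counted from the separated molecules, by 0.5 kcal/mol, which counts as about the same. Next comes the free energy, where the calculation has a barrier in free energy (harmonic, 1 atm) above the separated molecules at ωB97M-V/def2-TZVP//B3LYP-D3(BJ)/ma-def2-SVP (with p functions on hydrogen) in a conductor-like polarizable continuum model of acetonitrile that comes to 10.6 kcal/mol. With the low modes treated after Grimme we get a barrier in free energy (low modes after Grimme, 1 atm) above the separated molecules at ωB97M-V/def2-TZVP//B3LYP-D3(BJ)/ma-def2-SVP (with p functions on hydrogen) in a conductor-like polarizable continuum model of acetonitrile that comes to 11.8 kcal/mol. Then we change the standard state, and the harmonic treatment yields a barrier in free energy (harmonic, 1 M) above the separated molecules at ωB97M-V/def2-TZVP//B3LYP-D3(BJ)/ma-def2-SVP (with p functions on hydrogen) in a conductor-like polarizable continuum model of acetonitrile that comes to 8.7 kcal/mol. The remaining entry on the board is a barrier in free energy (low modes after Grimme, 1 M) above the separated molecules at ωB97M-V/def2-TZVP//B3LYP-D3(BJ)/ma-def2-SVP (with p functions on hydrogen) in a conductor-like polarizable continuum model of acetonitrile that comes to 9.9 kcal/mol.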